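Notes to self on this step, written so I can reread it cold: `CC[N+:8]#[C-:3].C[c:4]1[n:2][n:6][c:5](C)[n:1][n:7]1>>CC/[N:8]=[C:3]1\[C@:4]2(C)[N:2]=[N:6][C@@:5]1(C)[N:1]=[N:7]2`.

First thought of the forecaster on seeing the structures: the isocyanide carbon C3 would bridge the two opposite ring carbons C4 and C5. It reasoned that the lone pair on C3 would be a good nucleophile toward a strongly electron-poor ring. The price was expected to lie in the ring itself: its sextet would be sacrificed and two ring carbons would have to pyramidalize. The forecaster judged that the attack and this cost would pull against each other, and that the barrier would come out of that balance. The forecaster pictured an uneven approach. It reasoned that C4 and C5 lay far apart in the ring. C3 would therefore have to come close to one of them while the other would stay at a longer distance. The lone pair should attack one ring carbon first, and the second bond should close with a lag. The forecaster concluded that the transition state would be central.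

Now the calculation. The step drawn here, read from left to right, is a [4+1] cycloaddition of an isocyanide to a 1,2,4,5-tetrazine. Partner A is `[C-:3]#[N+:8]CC`, which bears C3 and N8, and partner B is `C[c:4]1[n:2][n:6][c:5](C)[n:1][n:7]1`, which bears N1, N2, C4, C5, N6 and N7.

Reading the drawing first: partner B is a six-membered ring of C4, N2, N6, C5, N1 and N7, with a methyl group on C4 and another on C5, and partner A carries an ethyl group on N8. Two bonds form, C3-C4 and C3-C5, both to the same carbon. C4-N7, C4-N2, N1-C5 and C5-N6 each drop to a single bond. In the product N6-N2, N7-N1 and C3-N8 are all drawn double, and C4 and C5 are bridgeheads, each holding its methyl group.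

How many stages does the path have? The path has a single stage.

Next, the geometry at the saddle point. The optimised structure has a C3-C4 distance of 2.01 Å at the transition state. The forecast of 2.05 Å for C3-C4 came out 0.04 Å too long, which counts as a hit. The other forming bond comes in with a C3-C5 distance of 2.06 Å. The forecast of 2.60 Å for C3-C5 came out 0.54 Å too long. Then come a C3-C4 distance of 1.60 Å at the product end of the path and a C3-C5 distance of 1.57 Å.

On to the electrons. The charges are IAO charges and the bond orders are of Wiberg's kind, in the IAO basis, at B3LYP-D3(BJ)/def2-SVP. The bond order of C3-C4 at the transition state, 0.40, and that of C3-C5, 0.37, are about the same. Scaled to the product, C3-C4 has covered 48% of the way to its product bond order at the transition state, while C3-C5 has covered 44% of the way to its product bond order. Inside the old ring the two nitrogen-nitrogen bonds stand with a bond order of 1.61 for N7-N1 and a bond order of 1.61 for N6-N2. The carbon-nitrogen side shows a bond order of 1.18 for C4-N7 and a bond order of 1.19 for N1-C5. The isocyanide end shows a bond order of 2.48 for C3-N8.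

How far along is the transition state as a whole? On average the two forming bonds stand at 46% of their change in bond order. The blind forecast that the transition state would be central holds: the transition state is central.

Where does the charge go? The calculation pairs C3 with a charge of -0.13 e at the reactant end of the path with C3 with a charge of 0.07 e at the transition state. On the ring side it pairs C4 with a charge of 0.23 e at the reactant end of the path with C4 with a charge of 0.18 e at the transition state. Between the molecules, partner A has given up 0.21 e of charge at the transition state, and partner B has taken up 0.21 e of charge at the transition state. In orbital terms the separated partners have the HOMO of partner A at -8.1 eV at B3LYP-D3(BJ)/def2-SVP and the LUMO of partner B at -2.8 eV at B3LYP-D3(BJ)/def2-SVP. The gap from the HOMO of partner A to the LUMO of partner B at B3LYP-D3(BJ)/def2-SVP, 5.3 eV, is smaller than the gap from the HOMO of partner B to the LUMO of partner A at B3LYP-D3(BJ)/def2-SVP, 6.9 eV.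

Energies come last in these notes. Barriers are counted from the separated molecules; unless something else is named they are given in free energy (harmonic, 1 M), in the gas phase, at B3LYP-D3(BJ)/def2-TZVP//B3LYP-D3(BJ)/def2-SVP. Taking the parts one by one, the 0.1 kcal/mol of electronic energy to distort partner A, the 32.6 kcal/mol of electronic energy to distort partner B and the electronic interaction energy of -18.6 kcal/mol between them add up to the barrier of 14.1 kcal/mol in electronic energy above the separated molecules at B3LYP-D3(BJ)/def2-SVP in the gas phase. For the overall step the calculation has a reaction energy in free energy (harmonic, 1 M) between the separate, relaxed molecules of the two sides at B3LYP-D3(BJ)/def2-TZVP//B3LYP-D3(BJ)/def2-SVP in the gas phase that comes to 12.8 kcal/mol.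

Now the medium. Going from the gas phase to the SMD (solvation model based on density) continuum model of toluene at B3LYP-D3(BJ)/def2-SVP, in electronic energy, raises the barrier, counted from the separated molecules, by 2.2 kcal/mol. Going from the gas phase to the SMD (solvation model based on density) continuum model of acetonitrile at B3LYP-D3(BJ)/def2-SVP, in electronic energy, raises the barrier, counted from the separated molecules, by 1.3 kcal/mol.

Turning to free energy, keeping the structures of the saddle point and of the minima on both sides as B3LYP-D3(BJ)/def2-SVP gave them, the barrier in free energy (harmonic, 1 M) above the separated molecules in the gas phase is 24.1 kcal/mol at B3LYP-D3(BJ)/def2-SVP, 28.5 kcal/mol at B3LYP/6-31G(d), 27.8 kcal/mol at ωB97M-V/def2-TZVP, 26.9 kcal/mol at ωB97X-D/6-311+G(d,p) and 26.9 kcal/mol at B3LYP-D3(BJ)/def2-TZVP. The blind forecast of 28.0 kcal/mol for the barrier in free energy (harmonic, 1 M) above the separated molecules at B3LYP-D3(BJ)/def2-TZVP//B3LYP-D3(BJ)/def2-SVP in the gas phase came out 1.1 kcal/mol too high, which counts as a hit.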